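`CC(C)[C:5]([CH:8]=[CH2:3])=[O:7].C1[CH:1]=[CH:4]1>>CC(C)[C:5]1=[CH:8][CH2:3][C@H:1]2C[C@H:4]2[O:7]1`

`C=C[C:5]([CH:8]=[CH2:3])=[O:7].C1[CH:1]=[CH:4]1>>C=C[C:5]1=[CH:8][CH2:3][C@@H:1]2C[C@@H:4]2[O:7]1`

As drawn, from left to right, either reaction is a hetero-Diels-Alder reaction of a heterodiene with an alkene.

One group separates the two structures: the substituent on C5 is isopropyl in the isopropyl member and vinyl in the vinyl member. Each heterodiene is a vinyl ketone, with the four-atom chain O7, C5, C8, C3 carrying double bonds at C5-O7 and C3-C8; its carbonyl carbon C5 bears the varied group. The partner in both members is cyclopropene, a three-membered ring of C1, C4 and a methylene carbon, with its double bond between C1 and C4. Two bonds form, C3-C1 and O7-C4, and no pair of bonded atoms comes apart. C5-O7, C3-C8 and C1-C4 each drop to a single bond, and C8-C5 rises to a double bond. The varied group stands on an atom that takes no new bond, directly next to O7, which does take one. In the vinyl member, the carbon-carbon double bond of the varied group stays as drawn in the product. Each product is a bicycle: a six-membered ring of O7, C5, C8, C3, C1 and C4, fused along C1-C4 to the retained three-membered ring. The varied group remains on C5, now a ring carbon.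

For either member a barrier is the height above the separated molecules; at 1.0 kcal/mol or less a gap counts as too close to call; each structure is the one optimised at B3LYP-D3(BJ)/def2-SVP, whatever the level of its energy; electronic energy and the gas phase hold for every barrier here. At M06-2X/def2-TZVP one finds a barrier of 11.4 kcal/mol for the isopropyl member and of 9.9 kcal/mol for the vinyl member, a gap of 1.5 kcal/mol with the vinyl member as the lower. The barriers at ωB97M-V/def2-TZVP are 11.4 kcal/mol for the isopropyl member and 10.4 kcal/mol for the vinyl member: 1.0 kcal/mol apart, and so too close to call. The change from M06-2X/def2-TZVP to ωB97M-V/def2-TZVP moves the isopropyl member's barrier by 0.0 kcal/mol and the vinyl member's by +0.5 kcal/mol; the gap, the vinyl member's barrier less the isopropyl member's, goes from -1.5 kcal/mol to -1.0 kcal/mol: a move of 0.5 kcal/mol. Among 112 counted pairs that 141 reactions of the class form, the sizes of the moves have these medians: 0.4 kcal/mol for a barrier, 0.3 kcal/mol for a gap; for eight of ten gaps the move is 0.4 kcal/mol or less; counted over the 69 pairs whose gap is called at M06-2X/def2-TZVP: the same order at ωB97M-V/def2-TZVP in 66, the other order in none, too close to call in 3; this pair is one of those counted. If a further pair of this class is in question, carry the gap over from M06-2X/def2-TZVP to ωB97M-V/def2-TZVP unchanged and allow 0.4 kcal/mol, which covers eight cases of ten; a single barrier moves further, though by less than twice as much: 0.4 kcal/mol in the median against 0.3 kcal/mol; these numbers are on the change of level alone, not on how true either level is. For this pair the gap's move is 0.5 kcal/mol: beyond the 0.4 kcal/mol of eight in ten; and the order that is called at M06-2X/def2-TZVP cannot be called at ωB97M-V/def2-TZVP.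

How often such an estimate holds was counted on some computed cases of the class; for further cases it may hold less often.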